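Student: What can I read off the drawn structures of this ylide and its product, atom by atom?

Tutor: The drawing puts a methylene end at each of the two reacting carbons, and a substituted phenyl ring on the nitrogen next to one of them: `CC(=O)c1ccc([N+:2]([CH-:3][CH:8]=[CH2:1])=[CH2:9])cc1>>CC(=O)c1ccc([N:2]2[CH:3]=[CH:8][CH2:1][CH2:9]2)cc1`. The step drawn here, read from left to right, is a 1,5-electrocyclisation of a C-vinyl azomethine ylide. On the left stands an open-chain ylide. N2 carries the formal plus charge and a double bond to C9, which bears two hydrogens. C3, also bonded to N2, carries the formal minus charge and one hydrogen. C3 is joined to C8, which bears one hydrogen and a double bond to C1, the other methylene end. The phenyl ring on N2 has an acetyl group para to the nitrogen. On the right stands a neutral molecule with a five-membered ring that holds one nitrogen. The new bond is C9-C1, and it closes that ring. The drawing loses no connection between two atoms. N2-C9 drops to a single bond, C8-C1 drops to a single bond, and C3-C8 rises to a double bond. Both formal charges are gone on the product side, where N2 is a ring nitrogen bonded to C3, C9 and the phenyl ring, and C1 and C9 are adjacent ring methylene carbons.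

The two levels differ in how the energy is computed, not in the structures: the geometries are those of B3LYP-D3(BJ)/def2-SVP; each reaction energy is taken between the reactant and the product, each at its lowest located minimum; the energies are electronic, in the gas phase. For this step the calculation gives a reaction energy of -45.6 kcal/mol at B3LYP-D3(BJ)/def2-SVP and of -42.8 kcal/mol at B3LYP-D3(BJ)/def2-TZVP; that is a shift of +2.8 kcal/mol. Among the 124 steps counted for this class, the median shift is +2.9 kcal/mol and eight of ten fall between +2.3 kcal/mol and +3.9 kcal/mol; among those counted, this step lies inside that span. For a further step in this class, the estimate of the reaction energy at B3LYP-D3(BJ)/def2-TZVP is the value at B3LYP-D3(BJ)/def2-SVP plus 2.9 kcal/mol, with a margin of 1.0 kcal/mol, that span's farthest reach from its median; what the margin covers is the shift's spread among the counted steps, not the error of either level. This step by the rule: -45.6 kcal/mol plus 2.9 kcal/mol comes to -42.7 kcal/mol, where B3LYP-D3(BJ)/def2-TZVP gives -42.8 kcal/mol, a gap of 0.1 kcal/mol, inside the margin.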